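`c1cc[c:2]([N+:4]#[C-:8])c(C2CC2)c1`

Look at the benzene ring as drawn, and start with the ring carbon that carries the isocyano group: that is C2. The nitrogen of this group, N4, is the atom bonded to the ring, and its terminal carbon, C8, stands at the outer end. On the neighbouring ring carbon, right next to C2, you find a cyclopropyl group. Here is the reaction: `c1cc[c:2]([N+:4]#[C-:8])c(C2CC2)c1>>c1cc[c:2]([C:8]#[N:4])c(C2CC2)c1`.

What has changed between the two sides? Count the atoms and you find the same set on the left and on the right, so this is an isomerisation. On the left the ring holds N4, which bears a formal positive charge, while C8 bears a formal negative one. On the right the ring holds C8, and the group is now a cyano group with no formal charges at all.

Which bonds must change to get you across? C2-C8 forms and C2-N4 breaks, in the same step. And the link between N4 and C8? It is drawn as a triple bond on both sides, so the drawing shows no change there. The two atoms stay joined to each other, and what differs is which of them stands on C2.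

What about the cyclopropyl group? Its three-membered ring appears intact on both sides, on the same carbon of the six-membered benzene ring. Neither of the two changing bonds belongs to it.

So you have one exchange of partners at C2, inside a single group. How high is the barrier to that exchange?

Each number in a solvent rests on single points at the gas-phase geometries, in electronic energy at B3LYP-D3(BJ)/def2-SVP, and is set against the gas phase; the barrier is counted from the minimum at the reactant end of the path; up to 0.5 kcal/mol counts as about the same. The calculation finds a barrier of 42.1 kcal/mol in the gas phase. With the conductor-like model, acetonitrile leaves the barrier unchanged to the tenth of a kcal/mol; toluene leaves it unchanged to the tenth of a kcal/mol: both count as about the same as in the gas phase. The product's cyano group carries its carbon, C8, on the benzene ring. With SMD, acetonitrile lowers the barrier by 0.5 kcal/mol; toluene lowers it by 0.2 kcal/mol: both count as about the same as in the gas phase. Which of the two continuum models is used, the conductor-like one or SMD, moves the barrier by no more than 0.5 kcal/mol for either solvent. The charges are IAO charges. The labelled atoms are C2, the ring carbon bearing the isocyano group as drawn, N4, the nitrogen of that group, and C8, its terminal carbon; at these atoms C2-N4 breaks and C2-C8 forms. The labelled atoms bear about as much charge, whatever its sign, at the transition state as at the reactant end of the path. In every 100 steps computed alike whose labelled atoms bear about as much charge, signs aside, at the transition state, acetonitrile in the conductor-like model lowers the barrier in 51, raises it in 16 and leaves it about the same in 33: this step belongs to the 33 with about the same barrier; in SMD acetonitrile leaves this step's barrier about the same.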